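Read from the drawing of `Clc1ccc([N+:4]([CH-:2][CH:6]=[CH2:7])=[CH2:9])cc1>>Clc1ccc([N:4]2[CH:2]=[CH:6][CH2:7][CH2:9]2)cc1`, the para-chlorophenyl group sits on N4, a vinyl group made up of C6 and C7 sits on C2, and C9 is an unsubstituted methylene end.

As drawn, from left to right, this step is a 1,5-electrocyclisation of a C-vinyl azomethine ylide.

What is the molecule on the left? It is an open chain of five atoms, running C9, N4, C2, C6, C7, with a methylene group at each end. Two neighbouring atoms bear formal charges: plus on N4 and minus on C2. C2 and C6 each carry one hydrogen, and C7 and C9 carry two each.

What is the molecule on the right? It is a neutral molecule in which those same five atoms form a five-membered ring, made up of N4 and four carbons. The ring holds one carbon-carbon double bond, and neither of the formal charges of the left side remains.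

Which bonds are new, and which are gone? One bond is new: C7-C9 forms between the two methylene ends and closes the ring. No bond breaks. N4-C9 drops to a single bond, and C6-C7 drops to a single bond. C2-C6 rises to a double bond.

Where does that double bond stand? C2 is bonded to N4, so the double bond of the ring begins at the carbon attached to the nitrogen.

The two reaction energies told here are taken between the reactant and the product, each at its lowest located minimum, as the product side's energy less the reactant side's; the class is one in which one molecule becomes another; a single level serves throughout, B3LYP-D3(BJ)/def2-SVP in the gas phase, for geometries and harmonic frequencies too; 298.15 K, every species an ideal gas at 1 atm.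

In electronic energy the reaction energy is -42.9 kcal/mol, in free energy -40.1 kcal/mol: this step's correction comes to +2.8 kcal/mol.

+0.8 kcal/mol is the entropy term by itself: with the count of molecules unchanged, translation carries over and rotation nearly so; zero-point energy and thermal enthalpy make up the other +2.0 kcal/mol of the correction.

Class aside, over 14,077 computed steps in which one molecule becomes another, none larger than 26 non-hydrogen atoms, the corrections centre on a median of 0.0 kcal/mol, with four in five between -1.7 kcal/mol and +2.8 kcal/mol; for a step whose class is not counted, that gives: the electronic reaction energy as it stands, margin 2.8 kcal/mol.

For the 124 steps counted in this class alone the correction has a median of +2.7 kcal/mol and spans +2.1 kcal/mol to +3.2 kcal/mol in four cases of five; this step's own correction lies inside that range.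

To estimate the reaction energy in free energy of a further step of this class, add 2.7 kcal/mol to its electronic reaction energy and allow 0.6 kcal/mol, that range's farthest reach from its median; it is the correction's spread that the margin measures: how accurate the reaction energy is at this level is another matter.

On this step the coarser rule adds nothing: -42.9 kcal/mol against -40.1 kcal/mol computed, 2.8 kcal/mol apart, inside the coarser rule's margin of 2.8 kcal/mol.

With the class known, -42.9 kcal/mol plus 2.7 kcal/mol comes to -40.2 kcal/mol, which leaves 0.1 kcal/mol to the computed -40.1 kcal/mol, inside the class's margin of 0.6 kcal/mol; here the class's rule comes nearer.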